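In `COC(=O)[CH:5]=[N+:1]=[N-:8].CCS(=O)(=O)[C:4]#[N:6]>>CCS(=O)(=O)[C:4]1=[N:6][N:8]=[N:1][C@@H:5]1C(=O)OC` the bonds to be made are C5-C4 and N8-N6, and the drawing has no bond broken outright. C5-N1 drops to a single bond. C4-N6 goes from the triple bond of the nitrile to a double bond. N1-N8 is drawn as a double bond on both sides of the arrow. The left-hand molecule, `COC(=O)C=[N+]=[N-]`, is methyl diazoacetate; the right-hand one, `CCS(=O)(=O)C#N`, is ethanesulfonyl cyanide; the product is `CCS(=O)(=O)C1=NN=N[C@@H]1C(=O)OC`. The step drawn here, read from left to right, is a 1,3-dipolar cycloaddition of a diazo compound to a nitrile.

Now the atoms one by one, as a chemist reads them off the drawing. C5 is the diazo carbon. It carries one hydrogen and the methyl ester group, and it is double-bonded to N1, the nitrogen with the formal positive charge. N8 is the end nitrogen of the diazo group, with the formal negative charge, and it is bonded to N1 alone. On the other molecule, C4 is the nitrile carbon, and it bears the ethylsulfonyl group: the sulfur stands on C4, with two oxygens and an ethyl group on that sulfur. N6 is the nitrile nitrogen, and it carries nothing beyond its bond to C4.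

The two ends of the diazo unit go to the two ends of the nitrile: C5 to C4, N8 to N6. The atoms then run C5, N1, N8, N6, C4 and back to C5, so the product has a ring of five atoms, with three nitrogens in a row. That ring has double bonds in C4-N6 and N1-N8, and single bonds in N8-N6, C5-N1 and C5-C4. C5 in the product is a saturated carbon with its hydrogen and its ester group, drawn as a stereocentre. The new bond C5-C4 joins the carbon with the ester group to the carbon with the sulfonyl group, while the new bond N8-N6 joins two nitrogens that bear no group at all. At the saddle point the reacting atoms C5, N1, N8, N6 and C4 form a ring of five atoms.

Counted from the complex of the two partners, the energies are electronic, at B3LYP-D3(BJ)/def2-SVP in the gas phase; how far a bond has come is measured by the share made of its change in Wiberg bond order from end to end of the path. 12.1 kcal/mol up to the saddle point, -5.5 kcal/mol from end to end of the path. The saddle point has C5-C4 at 1.94 Å (bond order 0.46) and N8-N6 at 2.44 Å (bond order 0.21). The 53 steps of its class, computed alike, have a median of 33% for how far the two forming bonds have come at the saddle point, and eight of ten lie between 28% and 37%; here it is 34% on the mean: this step lies inside that span. Of these steps the half with a reaction energy of -10.0 kcal/mol or under has its saddle points at a median of 31%, the other half at 36%: in this class the bonds have come less far at the saddle points of the more downhill steps; this step is of the less downhill half. Beside two other classes computed alike, from the most downhill on, each with its median reaction energy and the median of how far the bonds have come at its saddle points: a reduction of a carbonyl group by a borane (hydride from boron to carbon), 143 steps: -41.0 kcal/mol, 31%; a transfer of two hydrogens from formic acid to an imine, drawn as one step, 75 steps: -19.4 kcal/mol, 50%; this step's class, 53 steps: -10.0 kcal/mol, 33%. Over the steps of this step's class the bond in C5-C4's place is the further along at the saddle point in 55 of every 100, the one in N8-N6's place in 0; in 45 the two are level or no call can be made; in this step C5-C4 is the further along. In this step's class the bonds have come within 5 points of the class's median in eight of ten or more of the steps: so much to allow for on a next step of the class; less far the more downhill that next step is.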